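`C1CC[CH:5]=[N+:9]([O-:3])C1.C[N:2]=[CH2:6]`

C5-N2 and O3-C6 are the two bonds that have to be made in `C1CC[CH:5]=[N+:9]([O-:3])C1.C[N:2]=[CH2:6]>>C[N:2]1[C@@H:5]2CCCC[N:9]2[O:3][CH2:6]1`. The step drawn here, read from left to right, is a 1,3-dipolar cycloaddition of a nitrone to an imine. Here partner A is `[O-:3][N+:9]1=[CH:5]CCCC1`, which bears O3, C5 and N9, and partner B is `[CH2:6]=[N:2]C`, which bears N2 and C6. Each new bond joins one end of partner A to one end of partner B: C5, the ring carbon double-bonded to N9, meets N2, and O3, the oxygen on N9 with its formal negative charge, meets C6. Nothing has to break outright in the drawing: C5-N9 drops to a single bond, N2-C6 drops to a single bond, and O3 stays attached to N9. The formal charges on N9 and O3 are gone in the product. As for the groups at the reacting atoms, C5 bears one hydrogen, C5 and N9 are neighbours in the ring of partner A, N2 bears a methyl group, and C6 is a methylene end. A new ring of five atoms closes through N2, C5, N9, O3 and C6, and it shares C5 and N9 with the ring of partner A.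

Several things stay open in the drawing. Does one saddle point connect the two ends, or does an intermediate lie between them? What do the bonds look like at the top of the path? Which partner hands charge to the other, and what does it cost to bend each partner into shape?

In the calculation, the path runs in one stage. At the transition state the reacting atoms form a ring of five atoms, in the endo arrangement. The optimised structure has 1.98 Å for C5-N2 and 2.02 Å for O3-C6 at the transition state. The product end of the path then has a C5-N2 distance of 1.48 Å at the product end of the path and an O3-C6 distance of 1.44 Å. By bond order is meant the Wiberg bond order in the IAO basis, by charge the IAO charge, at B3LYP-D3(BJ)/def2-SVP. How far has each new bond come by the saddle point? The bond order of C5-N2 at the transition state, 0.44, and that of O3-C6, 0.40, are about the same. In terms of progress, C5-N2 stands at 44% of its change in bond order at the transition state and O3-C6 stands at 40% of its change in bond order. The bonds already present in the partners show a bond order of 1.33 for C5-N9, a bond order of 1.53 for N2-C6 and a bond order of 1.14 for O3-N9. Where between the two ends does the saddle point lie? This is a central transition state.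

How high is the climb to it? What follows is free energy (low modes after Grimme, 1 M) at ωB97M-V/def2-TZVP on geometries from B3LYP-D3(BJ)/def2-SVP in the gas phase wherever nothing else is named, with each barrier counted from the complex of the two partners. The calculation gives a barrier in free energy (low modes after Grimme, 1 M) above the complex of the two partners at ωB97M-V/def2-TZVP//B3LYP-D3(BJ)/def2-SVP in the gas phase that comes to 16.6 kcal/mol.

Now the charge. Between the partners, partner A has given up 0.03 e of charge at the transition state and partner B has taken up 0.03 e of charge at the transition state. The frontier orbitals of the two partners can be paired in two ways. The gap from the HOMO of partner B to the LUMO of partner A at B3LYP-D3(BJ)/def2-SVP, 6.4 eV, is larger than the gap from the HOMO of partner A to the LUMO of partner B at B3LYP-D3(BJ)/def2-SVP, 5.4 eV. Bending each partner into its shape at the saddle point is the next cost: the electronic distortion energy of partner B at B3LYP-D3(BJ)/def2-SVP in the gas phase, 7.0 kcal/mol, is smaller than that of partner A, 15.9 kcal/mol. Against this stands an electronic interaction energy of -19.1 kcal/mol between the two distorted partners at the transition state at B3LYP-D3(BJ)/def2-SVP in the gas phase.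

Where does the step end? The path closes with a reaction energy of -13.4 kcal/mol in free energy (low modes after Grimme, 1 M) between the minima at the two ends of the path at ωB97M-V/def2-TZVP//B3LYP-D3(BJ)/def2-SVP in the gas phase.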